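A: Start with the nitro member as drawn: `O=[N+]([O-])[c:7]1[c:12]([O:3][CH2:1][CH:8]=[CH2:6])cc[cH:10][cH:13]1>>O=[N+]([O-])[C@:7]1([CH2:6][CH:8]=[CH2:1])[C:12](=[O:3])C=C[CH:10]=[CH:13]1`. The nitro group sits on C7, a ring carbon that gains a bond. Next to C7 stands C12, which carries O3 and, through it, the allyl chain.

B: And the other member?

A: `[CH2:6]=[CH:8][CH2:1][O:3][c:12]1[cH:10][cH:13][cH:9][cH:5][c:7]1CCC` carries a propyl group on C7 in that same position. The rest of the reacting frame is the same.

B: Which bonds must change?

A: C7-C6 forms and O3-C1 breaks. C12-O3 rises to a double bond, C1-C8 rises to a double bond and C8-C6 drops to a single bond. The ring ends as a cyclohexadienone with the allyl chain and the group both on C7.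

B: What should the group on C7 do, going by the structures alone?

A: The forecaster reasoned that C7 would push density toward C6. It expected the nitro group to drain density from C7 and make the new bond harder to form. The forecaster argued that the nitro group would stabilize the reactant by conjugation and give up that conjugation on the way to the transition state. The propyl group was thought to enrich C7 slightly. The forecaster expected the propyl member to have the lower barrier. It also guessed how wide the gap would be.

B: Energies, then.

A: Here the level is ωB97M-V/def2-TZVP//B3LYP-D3(BJ)/def2-SVP in the gas phase, energies are told in electronic energy and a barrier is measured from the reactant at its lowest located minimum, save where something else is named. The blind forecast that the propyl member would have the lower barrier does not hold: the barrier in electronic energy above the reactant at its lowest located minimum at ωB97M-V/def2-TZVP//B3LYP-D3(BJ)/def2-SVP in the gas phase for the nitro member, 39.0 kcal/mol, is lower than that for the propyl member, 40.2 kcal/mol.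

B: And the gap?

A: The blind forecast of 3.0 kcal/mol for the gap by which the propyl member would lie below the other, both barriers taken in electronic energy above the reactant at its lowest located minimum at ωB97M-V/def2-TZVP//B3LYP-D3(BJ)/def2-SVP in the gas phase, came out 4.2 kcal/mol too large.

B: Member against member?

A: The barrier in electronic energy above the reactant at its lowest located minimum at ωB97M-V/def2-TZVP//B3LYP-D3(BJ)/def2-SVP in the gas phase of the propyl member lies 1.2 kcal/mol above that of the nitro member.

B: Now the transition states. The group stands on C7, and C7-C6 is the bond to ask about.

A: Charges are IAO charges and bond orders are Wiberg bond orders in the IAO basis, at B3LYP-D3(BJ)/def2-SVP. At the transition state of the nitro member, C7-C6 is less advanced than O3-C1, and at the transition state of the propyl member, O3-C1 is further along than C7-C6.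

B: Where on the path does each saddle point sit?

A: The transition state is central in both members.

B: What of the progress of the two bonds and the charges on the carbons?

A: The two members are about the same in the mean share of their change in bond order that the two forming and breaking bonds have made, the charge on C7, the charge on C1, the charge on C6 and the synchronicity, all at the transition state.

B: O3 is the atom that parts from C1. What charge does it carry?

A: The charge on O3 at the transition state of the nitro member, -0.42 e, is more positive than that at the transition state of the propyl member, -0.46 e.

B: Where does the step end?

A: The reaction energy in electronic energy between the reactant and the product, each at its lowest located minimum at ωB97M-V/def2-TZVP//B3LYP-D3(BJ)/def2-SVP in the gas phase for the propyl member, 9.9 kcal/mol, is higher than that for the nitro member, 8.0 kcal/mol.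

B: One more view of the two barriers?

A: The barrier in electronic energy above the reactant at its lowest located minimum at B3LYP-D3(BJ)/def2-SVP in the gas phase for the nitro member, 33.6 kcal/mol, and that for the propyl member, 34.5 kcal/mol, are about the same.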